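Bonds to make and bonds to take down, by atom label, all come off this scheme: `O=[C:4]=[CH:7]C(F)(F)F.O=[C:3]=[CH:8]C(F)(F)F>>O=[C:4]1[C@@H:7](C(F)(F)F)[C:3](=O)[C@@H:8]1C(F)(F)F`. The step drawn here, read from left to right, is a [2+2] cycloaddition of two ketenes to a cyclobutane-1,3-dione.

The two reactants are one and the same compound, `O=C=CC(F)(F)F`; the labels keep the two molecules apart, as `O=[C:4]=[CH:7]C(F)(F)F` and `O=[C:3]=[CH:8]C(F)(F)F`. In one molecule C4 is the central ketene carbon, double-bonded to its oxygen and to C7. C7 is the end carbon of the ketene unit, and it bears one hydrogen and a trifluoromethyl group. In the other molecule C3 and C8 have the matching roles: C3 is double-bonded to its oxygen and to C8, and C8 bears one hydrogen and a trifluoromethyl group.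

Two bonds form, and each runs between the two molecules. C7-C3 joins the end carbon of one ketene to the central carbon of the other. C4-C8 joins the central carbon of the one to the end carbon of the other. Nothing in the drawing breaks outright: C7-C4 drops to a single bond, and C8-C3 drops to a single bond. Each carbon-oxygen double bond is drawn on both sides of the arrow, and so is every carbon-fluorine bond. Every atom of the two reactants ends up in the product, with no fragment lost.

What is new in the product is a four-membered ring of C4, C7, C3 and C8, with the carbonyl carbons C4 and C3 across the ring from each other. C7 and C8 are drawn as stereocentres, each with two ring bonds, its hydrogen and its trifluoromethyl group.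

Barriers from the separated molecules, in electronic energy, in the gas phase, on geometries optimised at B3LYP-D3(BJ)/def2-SVP. This step's barrier is 25.2 kcal/mol at B3LYP/def2-SVP and 19.6 kcal/mol at B3LYP-D3(BJ)/def2-SVP: it moves by -5.6 kcal/mol. That move has a median of -6.1 kcal/mol in its class (99 steps computed alike) and runs from -8.0 kcal/mol to -4.8 kcal/mol in eight of ten: this step lies inside that span. The barrier at B3LYP/def2-SVP with the class's median added came within 1.9 kcal/mol of the barrier at B3LYP-D3(BJ)/def2-SVP in eight of ten or more of these steps: allow for as much on a next step of the class. Held against this step: the sum, 19.1 kcal/mol, lies 0.5 kcal/mol from the barrier at B3LYP-D3(BJ)/def2-SVP, 19.6 kcal/mol: inside the allowance.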